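How high is the barrier when the saturated ring of this quinone ether starts to move? Here is the drawing: `C1(C=C(C[O:3][CH:4]2[CH2:2][CH2:7][CH2:1][CH2:5][CH2:6]2)C(=O)C(=C1C(C)C)OC)=O`. Two rings, then, joined by a short tether. The first is a six-membered quinone ring with two ketone groups, a methoxy group and an isopropyl group on neighbouring carbons, plus one ring carbon holding a methylene. That methylene leads to O3, and O3 leads to C4 of a cyclohexane. Follow the saturated ring round: C4-C2-C7-C1-C5-C6, with C6 bonded back to C4. The step is a cyclohexane ring passing out of its chair. C4 is the only ring atom with a substituent; C2 and C6 flank it, C1 lies across from it, and C7 and C5 complete the loop. The ether oxygen and everything behind it ride along on C4. A neural network potential named OrbMol v2 provided both energies and geometries. The drawing leaves the shape open, and a few things need settling. Which way does O3 point in the chair? The chair is the one in which O3 on C4 is equatorial. What shape does the ring begin and finish in? The ring sets out as a chair and finishes as a twist-boat. How far does the pucker travel along the way? In the chair the total pucker of the ring is 0.57 Å, at the top 0.59 Å, in the twist-boat 0.79 Å. Now the cost. The measure is gas-phase electronic energy, from the starting minimum, unless said otherwise. The path crosses a saddle point 11.0 kcal/mol above the start in electronic energy and carries a free energy barrier of 11.0 kcal/mol at 298 K (Grimme's treatment of low modes). The path began from one starting conformer. The second minimum sits 5.8 kcal/mol above the first in electronic energy. The free energy of the step at 298 K comes to 5.7 kcal/mol. The potential imitates ωB97M-V in def2-TZVPD. The twist-boat then faces 5.2 kcal/mol in electronic energy for the reverse step. The step stops before the inverted chair, which was not computed.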